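`N#CC[N:5]=[N+:3]=[N-:9].C[C:4]#[C:2]c1ccc(Br)cc1`

Two bonds have to be made, N5-C2 and N9-C4, and no bond is drawn as broken in `N#CC[N:5]=[N+:3]=[N-:9].C[C:4]#[C:2]c1ccc(Br)cc1>>C[c:4]1[n:9][n:3][n:5](CC#N)[c:2]1-c1ccc(Br)cc1`. As drawn, from left to right, this step is a 1,3-dipolar cycloaddition of an azide to an alkyne.

Notes for later, starting with the partners. The azide is cyanomethyl azide. Its nitrogen chain runs N5, N3, N9: N5 carries the methylene group that links to the cyano group, N3 is the central nitrogen with the formal plus charge, and N9 is the terminal nitrogen with the formal minus charge. The other partner is an internal alkyne. C2 bears a para-bromophenyl ring, C4 bears a methyl group, and C2-C4 is the triple bond between them.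

The two alkyne carbons carry different groups, so the drawing has to commit to one orientation. The substituted nitrogen N5 bonds to the aryl-bearing carbon C2, and the terminal nitrogen N9 bonds to the methyl-bearing carbon C4.

Three existing bonds are also drawn differently on the two sides. C2-C4 is triple in the alkyne, N3-N5 and N3-N9 are double in the azide, and all three are aromatic ring bonds in the product.

New in the product is a five-membered triazole ring, closed by N5-C2 and N9-C4. N5 now bears the cyanomethyl group, C2 the aryl ring and C4 the methyl group, and the formal charges of the azide are gone.

Counted from the complex of the two partners: electronic energies, gas phase, geometries from B3LYP-D3(BJ)/def2-SVP throughout. From B3LYP-D3(BJ)/def2-SVP to B3LYP-D3(BJ)/def2-TZVP this step's barrier goes from 21.5 kcal/mol to 23.3 kcal/mol: by +1.8 kcal/mol. In its class 93 steps are computed alike, median move +1.9 kcal/mol; between +1.3 kcal/mol and +2.4 kcal/mol fall eight of ten moves: this step lies inside that span. The barrier at B3LYP-D3(BJ)/def2-TZVP of a next step computed alike is estimated by its barrier at B3LYP-D3(BJ)/def2-SVP with the class's median added, give or take 0.6 kcal/mol: eight of ten or more of the steps counted came within the allowance. The bare distance between this step's two barriers is 1.8 kcal/mol; the class's median added gives a sum of 23.4 kcal/mol, 0.1 kcal/mol away: within the allowance. This step is itself among the 93 steps counted.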